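`C[C:8](C)=[S+:1][O-:5].CC(C)(C)[C:4]#[C:3]C`

Two methyl groups sit on C8, which is double-bonded to S1; S1 carries a formal positive charge and bears O5, which carries a formal negative charge. In the other partner, C4 carries a tert-butyl group and C3 a methyl group, the two joined by a triple bond. The step as drawn is `C[C:8](C)=[S+:1][O-:5].CC(C)(C)[C:4]#[C:3]C>>CC(C)(C)[C:4]1=[C:3](C)[C:8](C)(C)[S:1][O:5]1`. The step drawn here, read from left to right, is a 1,3-dipolar cycloaddition of a sulfine (a thiocarbonyl oxide) to an alkyne. Two bonds form, C8-C3 and O5-C4. C8-S1 drops to a single bond, and C3-C4 drops to a double bond. The product is drawn as a five-membered ring.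

The forecaster reasoned that the unactivated alkyne would offer the sulfine neither a low-lying empty orbital nor a raised filled one. It expected a wide frontier-orbital gap and a barrier above that of a cycloaddition to an electron-poor partner. It also thought that the tert-butyl group and the methyl groups on C8 would add to the price. For the reaction energy, the forecaster argued that two pi bonds would be traded for two new single bonds. The forecaster thought that the sulfur-oxygen single bond of the ring would be weak and that the sulfine would give up charge-separated stabilization. It expected a clearly exothermic step of no dramatic size.

Unless something else is named, an energy here is an electronic energy at ωB97M-V/def2-TZVP on geometries from B3LYP-D3(BJ)/def2-SVP in the gas phase, and a barrier is counted from the complex of the two partners. The calculation arrives at a 30.3 kcal/mol barrier in electronic energy above the complex of the two partners at ωB97M-V/def2-TZVP//B3LYP-D3(BJ)/def2-SVP in the gas phase. The blind forecast of 27.0 kcal/mol for the barrier in electronic energy above the complex of the two partners at ωB97M-V/def2-TZVP//B3LYP-D3(BJ)/def2-SVP in the gas phase lies 3.3 kcal/mol under the calculated value.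

Zero-point energy is the vibrational energy that a structure retains in its lowest vibrational state. With that term the saddle point stands at a 30.6 kcal/mol barrier in electronic energy with zero-point energy above the complex of the two partners at ωB97M-V/def2-TZVP//B3LYP-D3(BJ)/def2-SVP in the gas phase. Enthalpy brings a 29.4 kcal/mol barrier in enthalpy above the complex of the two partners at ωB97M-V/def2-TZVP//B3LYP-D3(BJ)/def2-SVP in the gas phase. The step to free energy gives a 33.7 kcal/mol barrier in free energy (harmonic, 1 atm) above the complex of the two partners at ωB97M-V/def2-TZVP//B3LYP-D3(BJ)/def2-SVP in the gas phase. A separate handling of the low modes leaves a 32.4 kcal/mol barrier in free energy (low modes after Grimme, 1 atm) above the complex of the two partners at ωB97M-V/def2-TZVP//B3LYP-D3(BJ)/def2-SVP in the gas phase. Moving to the other standard state, the calculation has a 33.7 kcal/mol barrier in free energy (harmonic, 1 M) above the complex of the two partners at ωB97M-V/def2-TZVP//B3LYP-D3(BJ)/def2-SVP in the gas phase and a 32.4 kcal/mol barrier in free energy (low modes after Grimme, 1 M) above the complex of the two partners at ωB97M-V/def2-TZVP//B3LYP-D3(BJ)/def2-SVP in the gas phase. A parallel figure comes from the method that supplied the geometries: going from electronic energy to free energy (harmonic, 1 atm) at B3LYP-D3(BJ)/def2-SVP in the gas phase raises the barrier, counted from the complex of the two partners, by 3.4 kcal/mol.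

The structures now stay fixed while the method changes. Keeping the structures of the saddle point and of the minima on both sides as B3LYP-D3(BJ)/def2-SVP gave them, the barrier in electronic energy above the complex of the two partners in the gas phase is 23.2 kcal/mol at B3LYP-D3(BJ)/def2-SVP, 26.0 kcal/mol at B3LYP/6-31G(d), 22.4 kcal/mol at PBE0-D3(BJ)/def2-SVP, 33.4 kcal/mol at ωB97X-D/def2-TZVP and 30.3 kcal/mol at ωB97M-V/def2-TZVP. Measured from the method of the geometries, in electronic energy in the gas phase, the change from B3LYP-D3(BJ)/def2-SVP to B3LYP/6-31G(d)//B3LYP-D3(BJ)/def2-SVP raises the barrier, counted from the complex of the two partners, by 2.8 kcal/mol. The next comparison keeps that reference: in electronic energy in the gas phase, the change from B3LYP-D3(BJ)/def2-SVP to PBE0-D3(BJ)/def2-SVP//B3LYP-D3(BJ)/def2-SVP moves the barrier, counted from the complex of the two partners, by 0.8 kcal/mol, which counts as about the same. In electronic energy in the gas phase, the change from B3LYP-D3(BJ)/def2-SVP to ωB97X-D/def2-TZVP//B3LYP-D3(BJ)/def2-SVP raises the barrier, counted from the complex of the two partners, by 10.3 kcal/mol.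

Continuum models close the comparison: going from the gas phase to a conductor-like polarizable continuum model of acetonitrile at B3LYP-D3(BJ)/def2-SVP, in electronic energy, raises the barrier, counted from the complex of the two partners, by 2.1 kcal/mol, and going from the gas phase to the SMD (solvation model based on density) continuum model of acetonitrile at B3LYP-D3(BJ)/def2-SVP, in electronic energy, raises the barrier, counted from the complex of the two partners, by 2.1 kcal/mol. For the second solvent, going from the gas phase to a conductor-like polarizable continuum model of toluene at B3LYP-D3(BJ)/def2-SVP, in electronic energy, raises the barrier, counted from the complex of the two partners, by 1.1 kcal/mol, and going from the gas phase to the SMD (solvation model based on density) continuum model of toluene at B3LYP-D3(BJ)/def2-SVP, in electronic energy, raises the barrier, counted from the complex of the two partners, by 1.1 kcal/mol.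

The step has a -43.9 kcal/mol reaction energy in electronic energy between the minima at the two ends of the path at B3LYP-D3(BJ)/def2-SVP in the gas phase. It also has a -37.3 kcal/mol reaction energy in electronic energy between the minima at the two ends of the path at ωB97M-V/def2-TZVP//B3LYP-D3(BJ)/def2-SVP in the gas phase. The blind forecast of -24.0 kcal/mol for the reaction energy in electronic energy between the minima at the two ends of the path at ωB97M-V/def2-TZVP//B3LYP-D3(BJ)/def2-SVP in the gas phase lies 13.3 kcal/mol over the calculated value.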